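`C[CH:3]=[O:1].C=[N:7][C:9](C)(C)C`

Bonds to make and break, by label, N7-C3, C9-O1 and C9-N7, in this step: `C[CH:3]=[O:1].C=[N:7][C:9](C)(C)C>>C=[N:7][CH:3](C)[O:1][C:9](C)(C)C`. A class means here the same pattern of bonds that form, break or change their order, between the same elements; its members are steps of two public data sets, computed anew.

Two partners here, both neutral, with no formal charges anywhere in the drawing. `C[CH:3]=[O:1]` is acetaldehyde: C3 is the carbonyl carbon, carrying a methyl group and a hydrogen, and O1 is the carbonyl oxygen, bonded to nothing but C3. `C=[N:7][C:9](C)(C)C` is an imine: N7 has a double bond to a methylene carbon and a single bond to C9. C9 is the central carbon of a tert-butyl group, so it bears three methyl groups, with N7 as its fourth neighbour. N7 carries no hydrogen, and neither does C9.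

Now the changes, one bond at a time. N7-C3 forms. C9-O1 forms. C9-N7 breaks. C3-O1 drops to a single bond. That makes two bonds that form and one that breaks, with C3-O1 counted in neither. The double bond from N7 to the methylene carbon is drawn the same on both sides. Each partner brings two reacting atoms: C3 and O1 from the aldehyde, N7 and C9 from the imine. At the saddle point these four atoms form a ring of four atoms, running N7, C3, O1, C9 and closing on N7.

The product is `C=[N:7][CH:3](C)[O:1][C:9](C)(C)C`. C3 now bears the methyl group, the hydrogen, O1 and N7, all through single bonds. O1 is an ether oxygen linking C3 and C9. N7 has C3 as its single-bonded neighbour, and C9 has O1 beside its three methyl groups.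

Counted from the separated molecules: electronic energies, gas phase, geometries from B3LYP-D3(BJ)/def2-SVP throughout. -2.0 kcal/mol: by so much this step's barrier moves from M06-2X/def2-TZVP, 65.8 kcal/mol, to ωB97M-V/def2-TZVP, 63.8 kcal/mol. The class's own record, 121 steps computed alike: a median move of -1.0 kcal/mol, eight of ten from -2.4 kcal/mol to -0.1 kcal/mol: this step lies inside that span. A next step of this class computed alike: its barrier at M06-2X/def2-TZVP plus the class's median, give or take 1.4 kcal/mol, is what to expect at ωB97M-V/def2-TZVP: it held in eight of ten or more of these steps. This step's own sum, 64.8 kcal/mol, misses its barrier at ωB97M-V/def2-TZVP by 1.0 kcal/mol: within the allowance; with nothing added the two barriers lie 2.0 kcal/mol apart; this step is one of the 121 steps counted.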